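`C/[N:9]=[CH:4]/[C:3](C1OCCO1)=[C:6](C)[CH3:7]>>C[NH:9]/[CH:4]=[C:3](/C1OCCO1)[C:6](C)=[CH2:7]`

`C/[N:9]=[CH:4]/[C:3](C1CCC1)=[C:6](C)[CH3:7]>>C[NH:9]/[CH:4]=[C:3](/C1CCC1)[C:6](C)=[CH2:7]`

The pair shown is made of two reactions of a single class: from left to right as drawn, a [1,5] sigmatropic shift of hydrogen from a methyl group, cis to the imine carbon and facing the lone pair of nitrogen, to the nitrogen of a 1-azadiene, giving a dienamine each time.

The single change between the two reactions is the group on C3: a five-membered ring with two oxygen atoms, joined through its carbon between those oxygens, in the 1,3-dioxolan-2-yl member, and a four-membered all-carbon ring, joined through one ring carbon, in the cyclobutyl member. The left-hand side of each reaction is an azadiene in which C7, a methyl carbon on C6, holds H7. The right-hand side is a dienamine in which the former H7 stands on N9 and C7 is a methylene end. H7-N9 forms and H7-C7 breaks. C7-C6 rises to a double bond, and so does C3-C4. C6-C3 drops to a single bond, and so does C4-N9. On the left-hand side and on the right-hand side alike, the changed group is bonded to C3, an atom whose bonds change. C3 lies between C4 and C6, and N9 and C7, the atoms bonded to H7 on the two sides, each stand two bonds from C3. Every bond that changes lies outside the ring of the group.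

One definition serves both members: right-hand side less left-hand side, taken between the reactant and the product, each at its lowest located minimum; at neither level is a structure relaxed again: reactants and products stand as optimised at B3LYP-D3(BJ)/def2-SVP; two reaction energies within 1.0 kcal/mol of each other are too close to call; otherwise the more negative one is named as the lower; the reaction energies compared are electronic ones, for the gas phase. At B3LYP-D3(BJ)/def2-SVP the reaction energy of the 1,3-dioxolan-2-yl member is -0.4 kcal/mol and that of the cyclobutyl member 1.5 kcal/mol, so that the 1,3-dioxolan-2-yl member lies 1.9 kcal/mol lower. At B3LYP-D3(BJ)/def2-TZVP, 0.5 kcal/mol is computed as the reaction energy of the 1,3-dioxolan-2-yl member, 1.4 kcal/mol as that of the cyclobutyl member: a difference of 0.9 kcal/mol, too close to call. The cyclobutyl member's reaction energy less the 1,3-dioxolan-2-yl member's equals the energy of an exchange on paper, in which the cyclobutyl member's reaction runs forwards and the 1,3-dioxolan-2-yl member's backwards. Putting B3LYP-D3(BJ)/def2-TZVP in place of B3LYP-D3(BJ)/def2-SVP shifts the 1,3-dioxolan-2-yl member's reaction energy by +0.9 kcal/mol and the cyclobutyl member's by -0.1 kcal/mol; that takes the difference from +1.9 kcal/mol to +0.9 kcal/mol: a change of 1.0 kcal/mol. In this class, where 57 pairs of 46 reactions are counted, by size, reaction energies shift by 0.3 kcal/mol in the median and differences change by 0.2 kcal/mol; eight in ten differences change by no more than 0.8 kcal/mol; for the 50 pairs that can be ranked at B3LYP-D3(BJ)/def2-SVP, the ranking at B3LYP-D3(BJ)/def2-TZVP is the same in 46, reversed in none and too close to call in 4; this pair was itself counted. In the case of one more pair from this class, the difference at B3LYP-D3(BJ)/def2-TZVP can be put equal to the one at B3LYP-D3(BJ)/def2-SVP, a rule that is off by 0.8 kcal/mol or less eight times out of ten; the ranking is kept in 46 of 50 ranked pairs; single reaction energies are shifted more, but less than twice as much: 0.3 kcal/mol against 0.2 kcal/mol in the median; the 0.8 kcal/mol reflects how the differences scatter, not how accurate either level is. For this pair the rule is off by 1.0 kcal/mol, a miss outside the 0.8 kcal/mol that covers eight pairs in ten; the 1,3-dioxolan-2-yl member lies lower at B3LYP-D3(BJ)/def2-SVP, while at B3LYP-D3(BJ)/def2-TZVP no lower member can be named.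

How often such an estimate holds was counted on some computed cases of the class; for further cases it may hold less often.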